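`C/[CH:3]=[CH:7]/[CH:6]=[CH2:1].O=[N+]([O-])[C:4]#[C:2]C(F)(F)F>>C[C@@H:3]1[CH:7]=[CH:6][CH2:1][C:4]([N+](=O)[O-])=[C:2]1C(F)(F)F`

`O=[N+]([O-])/[CH:3]=[CH:7]/[CH:6]=[CH2:1].O=[N+]([O-])[C:4]#[C:2]C(F)(F)F>>O=[N+]([O-])[C@@H:3]1[CH:7]=[CH:6][CH2:1][C:4]([N+](=O)[O-])=[C:2]1C(F)(F)F`

As drawn, from left to right, either reaction is a Diels-Alder reaction with an alkyne as the dienophile.

The methyl member and the nitro member share one alkyne: its triple bond joins C4 and C2, with a nitro group on C4 and a trifluoromethyl group on C2. They also share the carbon chain of the diene, which runs C1, C6, C7, C3, with double bonds at C1-C6 and C7-C3. C1 is an unsubstituted methylene end, and C6 and C7 each carry one hydrogen. In both reactions two bonds form: C1-C4 and C3-C2. No bond is drawn as breaking outright. C6-C7 rises to a double bond, while C1-C6 and C7-C3 each drop to a single bond. C4-C2, drawn triple in the alkyne, is drawn double in the product.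

The one group that is changed stands on C3: a methyl group in the methyl member and a nitro group in the nitro member. C3 gains a bond, C3-C2, and the varied group therefore sits directly on a reacting atom, at one terminus of the diene. Each product is a six-membered ring of C3, C7, C6, C1, C4 and C2, with double bonds at C6-C7 and C4-C2. C1 is a ring methylene, and C3 bears one hydrogen and the varied group. The product of the methyl member carries one nitro group, on C4; that of the nitro member carries two, on C3 and C4.

At 1.0 kcal/mol or less a gap counts as too close to call; no structure is optimised anew in the solvent model: the geometries are the gas-phase ones; the zero of both barriers is the separated molecules; every barrier below is an electronic energy at B3LYP-D3(BJ)/def2-SVP.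

In the gas phase, the methyl member has a barrier of 2.7 kcal/mol and the nitro member one of 8.5 kcal/mol; between the two lies a gap of 5.8 kcal/mol, the methyl member being the lower.

The methyl member comes to a barrier of 2.2 kcal/mol in a conductor-like polarizable continuum model of toluene, the nitro member to one of 8.1 kcal/mol; the methyl member's is the lower by 5.9 kcal/mol.

The methyl member's barrier moves by -0.5 kcal/mol from the gas phase to the conductor-like model of toluene, the nitro member's by -0.4 kcal/mol; the gap between the two, counted as the nitro member's barrier less the methyl member's, changes from +5.8 kcal/mol to +5.9 kcal/mol, by 0.1 kcal/mol.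

With 210 pairs of 233 reactions of this class counted, the same change of medium moves a barrier by 0.3 kcal/mol in the median and a pair's gap by 0.2 kcal/mol, sizes without sign; eight of ten gaps move by 0.5 kcal/mol or less; the order that is called in the gas phase, in 135 pairs, stands in the conductor-like model of toluene in 126, is turned round in none and is too close to call in 9; this pair is one of those counted.

Turning to a further pair of the class, the estimate of the gap in the conductor-like model of toluene is the gap in the gas phase, to within 0.5 kcal/mol in eight cases of ten; a single barrier moves further, though by less than twice as much: 0.3 kcal/mol in the median against 0.2 kcal/mol; the 0.5 kcal/mol comes from the spread of the gaps' moves and says nothing of the error of the continuum model.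

This pair's gap moves by 0.1 kcal/mol, within the allowance of 0.5 kcal/mol; and the order stands: the lower barrier is the methyl member's in the gas phase and in the conductor-like model of toluene.

How often such an estimate holds was counted on some computed cases of the class; for further cases it may hold less often.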